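`[CH2:6]=[S+:7][O-:9].C/[CH:5]=[CH:1]\c1cccnc1`

Five atoms, C1, C5, C6, S7 and O9, make up the ring in which the bonds change. The step as drawn is `[CH2:6]=[S+:7][O-:9].C/[CH:5]=[CH:1]\c1cccnc1>>C[C@@H:5]1[CH2:6][S:7][O:9][C@@H:1]1c1cccnc1`.

As drawn, from left to right, this step is a 1,3-dipolar cycloaddition of a sulfine (a thiocarbonyl oxide) to an alkene.

What does each side hold? On the left stand two molecules. The sulfine `[CH2:6]=[S+:7][O-:9]` is a chain of three heavy atoms: C6, a methylene end, is doubly bonded to S7, which carries a formal positive charge, and S7 is singly bonded to O9, which carries a formal negative charge. The alkene `C/[CH:5]=[CH:1]\c1cccnc1` has its double bond between C5 and C1. On the right stands one molecule, `C[C@@H]1CSO[C@@H]1c1cccnc1`, a five-membered ring with no formal charges.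

What is new on the product side? Two bonds form: C6-C5 forms, and O9-C1 closes the ring.

What is gone? C6-S7 drops to a single bond, and C5-C1 drops to a single bond. The formal charges on S7 and O9 are gone as well. No pair of bonded atoms comes apart in the drawing.

What sits at the reacting atoms? C5 carries a methyl group, and C1 carries a pyridine ring, bonded through a carbon two bonds from the ring nitrogen. Across the double bond of the alkene, these two groups stand cis as drawn. In the product, C1 and C5 are stereocentres, each drawn with a defined configuration.

Both reaction energies are taken between the separate, relaxed molecules of the two sides, the reactant side's energy being taken off the product side's; the level is B3LYP-D3(BJ)/def2-SVP in the gas phase, for geometries and harmonic frequencies too; throughout this class two molecules become one. The correction of this step is +4.7 kcal/mol: its reaction energy is -44.6 kcal/mol in electronic energy and -39.9 kcal/mol with zero-point energy. The correction is a change in zero-point energy, the energy that every vibration keeps even at absolute zero: one molecule made from two has more vibrations than the two had together. Taking every class together, over 22,029 computed steps in which two molecules become one, none larger than 28 non-hydrogen atoms, +4.5 kcal/mol is the median correction, and from +3.4 kcal/mol to +5.6 kcal/mol lie four in five; without a class to go by, the estimate is the electronic reaction energy plus 4.5 kcal/mol, give or take 1.1 kcal/mol. That margin comes from the classes counted, most of them cycloadditions, and holds less often outside them. Narrowed to this class (512 counted steps) the median correction is +4.7 kcal/mol and four in five fall between +4.3 kcal/mol and +5.1 kcal/mol; the step told here stands inside that range. The reaction energy with zero-point energy of a further step of this class is estimated by its electronic reaction energy plus 4.7 kcal/mol, the margin being 0.4 kcal/mol, that range's farthest reach from its median; the margins told here describe the correction's spread, not the reaction energy's accuracy. For this step the count of molecules alone leads to -40.1 kcal/mol, the calculation to -39.9 kcal/mol: a gap of 0.2 kcal/mol, inside the count's margin of 1.1 kcal/mol. With the class's median, -44.6 kcal/mol plus 4.7 kcal/mol, the estimate for this step, -39.9 kcal/mol, meets the computed value to the tenth; the nearer estimate is the class's. The def2-SVP basis is too small for the bonds of oxidised sulfur. B3LYP-D3(BJ)/def2-SVP puts this step's electronic reaction energy too low: on the same geometries ωB97M-V/def2-TZVP gives -36.5 kcal/mol.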